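`COC[N:1]=[N+:8]=[N-:3].COC(=O)O[CH:4]=[C:6](C)C`

Five atoms, N1, N8, N3, C6 and C4, make up the ring in which the bonds change at the saddle point of `COC[N:1]=[N+:8]=[N-:3].COC(=O)O[CH:4]=[C:6](C)C>>COC[N:1]1[N:8]=[N:3][C:6](C)(C)[C@@H:4]1OC(=O)OC`.

As drawn, from left to right, this step is a 1,3-dipolar cycloaddition of an azide to an alkene.

Which bonds have to change? In the first molecule a chain of three nitrogens runs from N1, which carries the methoxymethyl group, through N8 in the middle to N3 at the far end. In the other molecule C4 carries a hydrogen and the oxygen of the methyl carbonate group, C6 carries two methyl groups, and a double bond joins the two carbons. Two bonds form: N1-C4 and N3-C6. C4-C6 drops to a single bond, and N1-N8 drops to a single bond as well. The product as drawn keeps the carbonate group on C4 and both methyl groups on C6.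

Where do the structures come from? The saddle point and the minima on both sides were optimised at B3LYP-D3(BJ)/def2-SVP. The two other levels here, M06-2X/def2-TZVP and PBE0-D3(BJ)/def2-TZVP, are single points on those structures.

Three questions are now open. What does each change of level do to the barrier of this one saddle point? How high is the barrier at each level? And what reaction energy does each level give? Unless something else is named, an energy here is an electronic energy at B3LYP-D3(BJ)/def2-SVP in the gas phase and a barrier is counted from the separated molecules.

Take the shifts one level at a time, beginning with M06-2X/def2-TZVP. Going from B3LYP-D3(BJ)/def2-SVP to M06-2X/def2-TZVP//B3LYP-D3(BJ)/def2-SVP, in electronic energy in the gas phase, raises the barrier, counted from the separated molecules, by 10.0 kcal/mol. Turning to the remaining level, going from B3LYP-D3(BJ)/def2-SVP to PBE0-D3(BJ)/def2-TZVP//B3LYP-D3(BJ)/def2-SVP, in electronic energy in the gas phase, raises the barrier, counted from the separated molecules, by 5.4 kcal/mol.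

With the shifts settled, how high does the barrier itself stand? In the calculation, keeping the structures of the saddle point and of the minima on both sides as B3LYP-D3(BJ)/def2-SVP gave them, the barrier in electronic energy above the separated molecules in the gas phase is 12.5 kcal/mol at B3LYP-D3(BJ)/def2-SVP, 22.5 kcal/mol at M06-2X/def2-TZVP and 17.9 kcal/mol at PBE0-D3(BJ)/def2-TZVP.

What separates the two sides of the step, the azide and the alkene on the left and the product on the right? The step comes out with a reaction energy that comes to -35.9 kcal/mol between the separate, relaxed molecules of the two sides, in electronic energy at B3LYP-D3(BJ)/def2-SVP in the gas phase. Next stands a reaction energy that comes to -35.0 kcal/mol between the separate, relaxed molecules of the two sides, in electronic energy at M06-2X/def2-TZVP//B3LYP-D3(BJ)/def2-SVP in the gas phase. The last entry is a reaction energy that comes to -35.4 kcal/mol between the separate, relaxed molecules of the two sides, in electronic energy at PBE0-D3(BJ)/def2-TZVP//B3LYP-D3(BJ)/def2-SVP in the gas phase.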